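A trifluoromethyl group in one structure, a 3-pyridyl group in the other: that is the whole difference between `C[C:1]1=[C:7](C)[C@@H:4](C(F)(F)F)[C:2]1=O` and `C[C:1]1=[C:7](C)[C@@H:4](c2cccnc2)[C:2]1=O`, and it sits on C4. Both molecules are drawn with a four-membered ring. That ring opens in both, and the trifluoromethyl case stands for the pair: `C[C:1]1=[C:7](C)[C@@H:4](C(F)(F)F)[C:2]1=O>>C[C:1](/[C:7](C)=[CH:4]/C(F)(F)F)=[C:2]=O`. Reading the drawing, C2-C4 breaks, C2-C1 rises to a double bond, C7-C4 rises to a double bond, and C1-C7 drops to a single bond. The varied group stands directly on an atom that loses a bond, and that same atom ends up in a new double bond.

A careful reader wants three things established. Does a change on C4 move the barrier at all, and in which direction? What does each transition state look like? Where does each path end?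

The barrier needs a convention for its energies: unless something else is named, an energy here is an electronic energy at ωB97M-V/def2-TZVP on geometries from B3LYP-D3(BJ)/def2-SVP in the gas phase, and a barrier is counted from the minimum at the reactant end of the path. In the calculation, going from the trifluoromethyl member to the 3-pyridyl member lowers the barrier in electronic energy above the minimum at the reactant end of the path at ωB97M-V/def2-TZVP//B3LYP-D3(BJ)/def2-SVP in the gas phase by 1.8 kcal/mol, from 29.0 kcal/mol to 27.2 kcal/mol.

That figure is an energy, and it names no bond. The transition states need a measure of their own: by bond order is meant the Wiberg bond order in the IAO basis, at B3LYP-D3(BJ)/def2-SVP. The group sits on one end of C2-C4, the bond that breaks, so this is the bond to examine. How much of its change has taken place at each saddle point? The share of its change in bond order that C2-C4 has made at the transition state of the trifluoromethyl member, 62%, and that at the transition state of the 3-pyridyl member, 60%, are about the same.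

A second question concerns the whole path: where along it does each saddle point stand? For the pair, the transition state of the trifluoromethyl member is late, and the transition state of the 3-pyridyl member is central.

Then the far end of the path. Each open chain still carries its group on C4, now doubly bonded to C7. What does reaching that chain amount to in energy? Setting the two members side by side, the reaction energy in electronic energy between the minima at the two ends of the path at ωB97M-V/def2-TZVP//B3LYP-D3(BJ)/def2-SVP in the gas phase for the 3-pyridyl member, 6.8 kcal/mol, is lower than that for the trifluoromethyl member, 8.4 kcal/mol.

One check remains: how far does the gap between the members hang on the method used for the energies? The trifluoromethyl member has a barrier for the trifluoromethyl member of 26.3 kcal/mol in electronic energy above the minimum at the reactant end of the path at B3LYP-D3(BJ)/def2-SVP in the gas phase. The 3-pyridyl member has a barrier for the 3-pyridyl member of 22.7 kcal/mol in electronic energy above the minimum at the reactant end of the path at B3LYP-D3(BJ)/def2-SVP in the gas phase.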